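As drawn, `COC/[CH:1]=[CH:6]\[O:2][CH2:9][CH:3]=[CH2:8]` is an allyl vinyl ether. C1 and C6 share the enol ether double bond, and C1 also bears a methoxymethyl group. O2 joins C6 to the methylene carbon C9, which is followed by C3 and the terminal C8 of the allyl double bond.

What must happen to reach `COC[C@H:1]([CH2:8][CH:3]=[CH2:9])[CH:6]=[O:2]`? C1-C8 forms and O2-C9 breaks. C6-O2 rises to a double bond, as does C9-C3. C1-C6 drops to a single bond, as does C3-C8. The reacting atoms form a ring of six atoms at the transition state, in a chair shape.

How high should the climb be? The forecaster reasoned that a shift of this type passes through an ordered cyclic arrangement. It reasoned that the group on C1 would slow the reaction slightly, since C1 was thought to give up part of its double-bond character. The forecaster judged the ether oxygen of that group too remote to act strongly on the reacting atoms. The barrier was therefore expected a little above that of the unsubstituted case.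

What of the energy of reaction? The forecaster argued that trading the enol ether for a strong carbonyl group and a new carbon-carbon bond should release energy. It thought that the cis double bond of the reactant would add a small extra push.

A convention comes before any value: unless something else is named, an energy here is an electronic energy at ωB97M-V/def2-TZVP on geometries from B3LYP-D3(BJ)/def2-SVP in the gas phase, and a barrier is counted from the reactant at its lowest located minimum. For this saddle point the calculation finds a 31.0 kcal/mol barrier in electronic energy above the reactant at its lowest located minimum at ωB97M-V/def2-TZVP//B3LYP-D3(BJ)/def2-SVP in the gas phase. The blind forecast of 29.0 kcal/mol for the barrier in electronic energy above the reactant at its lowest located minimum at ωB97M-V/def2-TZVP//B3LYP-D3(BJ)/def2-SVP in the gas phase lies 2.0 kcal/mol under the calculated value and counts as a hit. On the balance between the two sides, the blind forecast of -18.0 kcal/mol for the reaction energy in electronic energy between the separate, relaxed molecules of the two sides at ωB97M-V/def2-TZVP//B3LYP-D3(BJ)/def2-SVP in the gas phase lies 1.0 kcal/mol over the calculated value and counts as a hit.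

What does the kind of energy do to this number? Zero-point energy is the vibrational energy that a molecule keeps even in its lowest state. With that term included, going from electronic energy to electronic energy with zero-point energy at B3LYP-D3(BJ)/def2-SVP in the gas phase moves the barrier, counted from the reactant at its lowest located minimum, by 1.0 kcal/mol, which counts as about the same. For the thermal terms, going from electronic energy to enthalpy at B3LYP-D3(BJ)/def2-SVP in the gas phase lowers the barrier, counted from the reactant at its lowest located minimum, by 1.6 kcal/mol. Next, going from electronic energy to free energy (harmonic, 1 atm) at B3LYP-D3(BJ)/def2-SVP in the gas phase raises the barrier, counted from the reactant at its lowest located minimum, by 1.9 kcal/mol. With the low modes treated after Grimme, the result is a 31.5 kcal/mol barrier in free energy (low modes after Grimme, 1 M) above the reactant at its lowest located minimum at ωB97M-V/def2-TZVP//B3LYP-D3(BJ)/def2-SVP in the gas phase.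

What do other levels give for the same structures? Side by side, on the geometries optimised at B3LYP-D3(BJ)/def2-SVP, the saddle point's and those of the minima on both sides, the barrier in electronic energy above the reactant at its lowest located minimum in the gas phase comes to 25.7 kcal/mol at B3LYP-D3(BJ)/def2-SVP, 23.9 kcal/mol at B3LYP-D3(BJ)/6-31G(d), 28.4 kcal/mol at PBE0-D3(BJ)/def2-SVP and 31.0 kcal/mol at ωB97M-V/def2-TZVP. For the other basis set, in electronic energy in the gas phase, the change from B3LYP-D3(BJ)/def2-SVP to B3LYP-D3(BJ)/6-31G(d)//B3LYP-D3(BJ)/def2-SVP lowers the barrier, counted from the reactant at its lowest located minimum, by 1.8 kcal/mol. For the other functional, in electronic energy in the gas phase, the change from B3LYP-D3(BJ)/def2-SVP to PBE0-D3(BJ)/def2-SVP//B3LYP-D3(BJ)/def2-SVP raises the barrier, counted from the reactant at its lowest located minimum, by 2.7 kcal/mol.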